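The two partners are `CO` and `CCC=O`, drawn with labels as `O[CH3:6]` and `C[CH2:8][CH:5]=O`. In the alcohol, C6 is the only carbon: it bears the hydroxyl group and three hydrogens, one of which is H6. In the aldehyde, C5 is the carbonyl carbon, doubly bonded to oxygen and carrying one hydrogen, and C8 is the methylene carbon next to it, which in turn carries a methyl group. The products are `C[CH3:8]` and `O=[CH:5][CH2:6]O`. Reading reactants against products gives four changes. C6-H6 breaks and C8-C5 breaks. C8-H6 forms and C5-C6 forms. The aldehyde thus exchanges its ethyl group for a hydroxymethyl group, and the ethyl group leaves with H6 as ethane. The reacting atoms C5, C6, H6 and C8 form a ring of four atoms at the transition state.

From the structures alone, a forecaster expected a very costly exchange. The forecaster reasoned that the carbon-carbon bond to be cut is strong and directional, and that the carbonyl carbon could not hold two partial carbon bonds comfortably. It reasoned that the orbital phases of a four-centre exchange should match poorly. The forecaster thought that the bond beside the carbonyl group would be the weakest link and should therefore lengthen ahead of the others. The hydrogen shift was expected to come afterwards, as a second stage of the path. The forecaster argued that bonds of the same kinds are traded, so the step should be roughly balanced and the transition state should lie near the middle.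

Two conventions are needed for what comes next: by bond order is meant the Wiberg bond order in the IAO basis, by charge the IAO charge, and unless something else is named, an energy here is an electronic energy at B3LYP-D3(BJ)/def2-SVP in the gas phase, and a barrier is counted from the complex of the two partners.

The path is followed from the reactant end, with attention to the distances across the ring that are still open. In the calculation, 2% into the stretch of the path in which the bonds change, the electronic energy at B3LYP-D3(BJ)/def2-SVP in the gas phase stands at 23.0 kcal/mol above the complex of the two partners; C8-H6 is 2.09 Å long (bond order 0.00), C5-C6 is 2.40 Å long (0.06), C6-H6 is 1.10 Å long (0.85), C8-C5 is 1.56 Å long (0.97).

What to look at next is the top of the profile. The optimised saddle point corresponds to a barrier in electronic energy above the complex of the two partners at B3LYP-D3(BJ)/def2-SVP in the gas phase that comes to 83.2 kcal/mol. A single-point energy on the same geometry yields a barrier in electronic energy above the complex of the two partners at ωB97M-V/def2-TZVP//B3LYP-D3(BJ)/def2-SVP in the gas phase that comes to 84.1 kcal/mol. On the height: the blind forecast of 90.0 kcal/mol for the barrier in electronic energy above the complex of the two partners at B3LYP-D3(BJ)/def2-SVP in the gas phase was 6.8 kcal/mol too high.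

Where on the path does this maximum stand? The transition state comes at 52% of the stretch of the path in which the bonds change. The blind forecast that the transition state would be central holds: judged by how far the bond changes have come, the transition state is central.

How do the two carbon-carbon bonds at C5 behave relative to one another? The computed bond orders show that along the path C8-C5 and C5-C6 change together. As for the sequence of the two breaking bonds, the blind forecast that C8-C5 would change before C6-H6 along the path stays open: the calculation does not settle it. Regarding the number of stages, the forecast that the path would run in two stages does not hold: along the path the bonds change in one stage.

Finally the product end, where the contacts to inspect are those of the departing ethane: 99% into the stretch of the path in which the bonds change, the electronic energy at B3LYP-D3(BJ)/def2-SVP in the gas phase stands at 29.3 kcal/mol above the complex of the two partners; C8-H6 is 1.09 Å long (bond order 0.87), C5-C6 is 1.57 Å long (0.94), C6-H6 is 2.06 Å long (0.01), C8-C5 is 2.34 Å long (0.06).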